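Structures to start with: `COC[c:3]1[n:7][n:9](C)[c:1](=O)[o:2]1>>COC[C:3]#[N+:7][N-:9]C.O=[C:1]=[O:2]`. As drawn, from left to right, this step is a loss of carbon dioxide from a 1,3,4-oxadiazol-2(3H)-one to a nitrile imine.

C3 carries the methoxymethyl group, a methylene joined to C3 on one side and to an ether oxygen with its methyl on the other. N9 carries a methyl group. C1 carries the carbonyl oxygen, which has no label and stands outside the ring. N7 and O2 carry no substituent.

Going round the ring from C3, the atoms are N7, N9, C1 and O2, and O2 closes back onto C3, so the ring is five-membered: two carbons, two nitrogens, one oxygen. C3 has two ring neighbours, N7 and O2. C1 has N9 and O2 as ring neighbours, plus the carbonyl oxygen, so all three of its bonds lead to nitrogen or oxygen. O2 links the two ring carbons.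

Two ring bonds break: C3-O2 and N9-C1. Those two cuts open the ring and split the molecule in two. One fragment holds C1, O2 and the carbonyl oxygen. The other holds C3, N7 and N9 as an open chain, with N7 still bonded to N9. No bond forms between atoms that were apart. C1-O2 rises to a double bond, which gives carbon dioxide, with C1 doubly bonded to both oxygens. C3-N7 rises to a triple bond. In the open chain, C3 now bears just the methoxymethyl group and that triple bond, N7 has a formal positive charge, and N9 has a formal negative charge and keeps its methyl group.

Both barriers count from the reactant at its lowest located minimum, at B3LYP-D3(BJ)/def2-SVP in the gas phase, with geometries and harmonic frequencies of that level; in this class one molecule passes through the saddle point. Added here is the change in zero-point energy, the energy that a molecule's vibrations keep even at absolute zero. In electronic energy 52.5 kcal/mol, with zero-point energy 49.3 kcal/mol: this reaction's correction comes to -3.2 kcal/mol. Over 83 counted reactions of the class: a median of -3.3 kcal/mol, -3.6 kcal/mol to -3.0 kcal/mol for four in five. What to try on a further reaction of the class: take off 3.3 kcal/mol, allow a margin of 0.3 kcal/mol; at least four cases in five stayed inside that. 52.5 kcal/mol less 3.3 kcal/mol leaves 49.2 kcal/mol; computed: 49.3 kcal/mol; the gap, 0.1 kcal/mol, lies inside the margin.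

How often such an estimate holds was counted on some computed cases of the class; for further cases it may hold less often.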